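Two molecules meet in this case. In `C/[N+:5]([CH2-:6])=[CH:8]/[C:10](C)=O`, an azomethine ylide, the nitrogen N5 carries a methyl group and is bonded to two carbons: C6 is a bare methylene end, while C8 bears one hydrogen and the acetyl group, whose carbonyl carbon is C10. In `FC(F)(F)C[C:9]#[CH:3]`, a terminal alkyne, the triple bond links C3, which carries only hydrogen, to C9, which carries the trifluoroethyl group. Each end of the ylide must meet one end of the alkyne, and the drawing allows two pairings.

One branch, named the substituted carbon at substituted carbon path, is drawn as `C/[N+:5]([CH2-:6])=[CH:8]/[C:10](C)=O.FC(F)(F)C[C:9]#[CH:3]>>C[N:5]1[CH2:6][CH:3]=[C:9](CC(F)(F)F)[C@@H:8]1[C:10](C)=O`. Its new bonds are C8-C9, joining the two substituted carbons, and C6-C3, joining the two unsubstituted ends. The other branch, named the substituted carbon at unsubstituted carbon path, is drawn as `C/[N+:5]([CH2-:6])=[CH:8]/[C:10](C)=[O:1].FC(F)(F)C[C:9]#[CH:3]>>C[N:5]1[CH2:6][C:9](CC(F)(F)F)=[CH:3][C@@H:8]1[C:10](C)=[O:1]`. Here C8-C3 and C6-C9 form; each new bond joins a substituted carbon to an unsubstituted one. The C9-C3 triple bond becomes a double bond and the N5-C8 double bond becomes a single bond on both branches. Each product, `CC(=O)[C@H]1C(CC(F)(F)F)=CCN1C` on one branch and `CC(=O)[C@H]1C=C(CC(F)(F)F)CN1C` on the other, holds a five-membered ring with one nitrogen. In the former the trifluoroethyl group stands on the ring carbon next to the one bearing the acetyl group; in the latter these two ring carbons are apart.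

The forecaster reasoned that the occupied orbital of the ylide and the empty orbital of the alkyne would govern the pairing. It reasoned that the acetyl group would drain density from C8 and leave the larger occupied-orbital coefficient on C6. The forecaster thought that the substituent on C9 would concentrate the empty-orbital coefficient on C3. The best orbital match should then be C6 with C3 and C8 with C9. The forecaster judged that the meeting of C8 with the substituted C9 would carry a moderate penalty. The forecaster expected that the substituted carbon at substituted carbon path would have the lower barrier.

What follows is electronic energy at ωB97M-V/def2-TZVP on geometries from B3LYP-D3(BJ)/def2-SVP in the gas phase, with each barrier counted from the separated molecules, wherever nothing else is named. The blind forecast that the substituted carbon at substituted carbon path would have the lower barrier does not hold: the barrier in electronic energy above the separated molecules at ωB97M-V/def2-TZVP//B3LYP-D3(BJ)/def2-SVP in the gas phase on the substituted carbon at substituted carbon path, 5.1 kcal/mol, and that on the substituted carbon at unsubstituted carbon path, 5.3 kcal/mol, are about the same.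

Both transition states have the acetyl carbonyl group s-cis to the reacting N5-C8 double bond. How far have the new bonds come at these saddle points? The bond orders are of Wiberg's kind, in the IAO basis and the charges are IAO charges, at B3LYP-D3(BJ)/def2-SVP. C8-C9 stands at 17% of its change in bond order at the transition state of the substituted carbon at substituted carbon path, and C6-C3 stands at 27% of its change in bond order. For the other pairing, C8-C3 stands at 21% of its change in bond order at the transition state of the substituted carbon at unsubstituted carbon path, and C6-C9 stands at 27% of its change in bond order. The transition state is early in both paths.

What separates the two saddle points in energy? The barrier in electronic energy above the separated molecules at ωB97M-V/def2-TZVP//B3LYP-D3(BJ)/def2-SVP in the gas phase of the substituted carbon at unsubstituted carbon path and that of the substituted carbon at substituted carbon path lie 0.2 kcal/mol apart, which counts as about the same. In the calculation, the substituted carbon at substituted carbon path and the substituted carbon at unsubstituted carbon path lie too close to name a winner.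

The charges can then be read atom by atom. At the two ends of the ylide, the two paths are about the same in the charge on C8 and the charge on C6, all at the transition state. The alkyne carbons of one branch carry -0.07 e on C9 at the transition state of the substituted carbon at substituted carbon path and -0.23 e on C3. Those of the other branch carry -0.08 e on C9 at the transition state of the substituted carbon at unsubstituted carbon path and -0.22 e on C3.

For the overall change from the separate partners to each ring, the reaction energy in electronic energy between the separate, relaxed molecules of the two sides at ωB97M-V/def2-TZVP//B3LYP-D3(BJ)/def2-SVP in the gas phase on the substituted carbon at substituted carbon path, -73.6 kcal/mol, and that on the substituted carbon at unsubstituted carbon path, -72.8 kcal/mol, are about the same. Finally, the barrier in electronic energy above the separated molecules at B3LYP-D3(BJ)/def2-SVP in the gas phase on the substituted carbon at unsubstituted carbon path, 1.5 kcal/mol, is higher than that on the substituted carbon at substituted carbon path, 0.3 kcal/mol.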